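Take the structures as drawn: `[CH:9]#[N+:7][NH-:2].CC(C)(C)O/[CH:3]=[CH:4]/C>>CC(C)(C)O[C@@H:3]1[NH:2][N:7]=[CH:9][C@H:4]1C`. C3 carries the tert-butoxy group through its oxygen, and C4 carries a methyl group. C9 bears one hydrogen, N2 bears one hydrogen, and N7 stands between them with the formal positive charge, while N2 has the formal negative one.

As drawn, from left to right, this step is a 1,3-dipolar cycloaddition of a nitrile imine to an alkene.

What has to change? Two bonds form, C9-C4 and N2-C3, while C4-C3 drops to a single bond and C9-N7 drops from a triple to a double bond. The drawn product holds a ring of five atoms: C3, N2, N7, C9 and C4.

How high is the climb to get there? The drawing gives no energy, so all that can be had at this stage is an expectation. The forecaster reasoned that a nitrile imine with no aryl groups would be a very reactive dipole. It expected a small distortion cost and a large electronic driving force. It also expected a barrier below that of a stabilised dipole. For the reaction energy, the forecaster argued that two new bonds would replace one pi bond of the alkene and one of the dipole. It thought that using up a high-energy dipole would push the reaction energy further negative.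

Before any figure can be trusted, what exactly is being quoted? What follows is electronic energy at ωB97M-V/def2-TZVP on geometries from B3LYP-D3(BJ)/def2-SVP in the gas phase, with each barrier counted from the separated molecules, wherever nothing else is named. The calculation assigns the saddle point a barrier that comes to 8.2 kcal/mol in electronic energy above the separated molecules at ωB97M-V/def2-TZVP//B3LYP-D3(BJ)/def2-SVP in the gas phase. Concerning the height of this saddle point, the blind forecast of 9.0 kcal/mol for the barrier in electronic energy above the separated molecules at ωB97M-V/def2-TZVP//B3LYP-D3(BJ)/def2-SVP in the gas phase came out 0.8 kcal/mol too high, which counts as a hit.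

Is bare electronic energy the number a chemist wants? With the zero-point term included, the saddle point stands at a barrier that comes to 9.7 kcal/mol in electronic energy with zero-point energy above the separated molecules at ωB97M-V/def2-TZVP//B3LYP-D3(BJ)/def2-SVP in the gas phase. Enthalpy brings a barrier that comes to 9.0 kcal/mol in enthalpy above the separated molecules at ωB97M-V/def2-TZVP//B3LYP-D3(BJ)/def2-SVP in the gas phase. Going from electronic energy to enthalpy at B3LYP-D3(BJ)/def2-SVP in the gas phase moves the barrier, counted from the separated molecules, by 0.8 kcal/mol: the two values count as about the same.

And once free energy is the measure? The harmonic treatment brings a barrier that comes to 21.7 kcal/mol in free energy (harmonic, 1 atm) above the separated molecules at ωB97M-V/def2-TZVP//B3LYP-D3(BJ)/def2-SVP in the gas phase. With the low modes treated after Grimme, the figure is a barrier that comes to 21.9 kcal/mol in free energy (low modes after Grimme, 1 atm) above the separated molecules at ωB97M-V/def2-TZVP//B3LYP-D3(BJ)/def2-SVP in the gas phase.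

Which reference do those two figures assume? The standard state says at which concentration of each species a free energy is counted: a fixed pressure for a gas, or a fixed molarity for dissolved molecules. Under the molar standard state, the harmonic treatment brings a barrier that comes to 19.8 kcal/mol in free energy (harmonic, 1 M) above the separated molecules at ωB97M-V/def2-TZVP//B3LYP-D3(BJ)/def2-SVP in the gas phase. Going from electronic energy to free energy (harmonic, 1 M) at B3LYP-D3(BJ)/def2-SVP in the gas phase raises the barrier, counted from the separated molecules, by 11.6 kcal/mol. The Grimme treatment of the low modes, under that same standard state, brings a barrier that comes to 20.0 kcal/mol in free energy (low modes after Grimme, 1 M) above the separated molecules at ωB97M-V/def2-TZVP//B3LYP-D3(BJ)/def2-SVP in the gas phase.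

Where does the step lead? The path ends at a reaction energy that comes to -65.0 kcal/mol in electronic energy between the minima at the two ends of the path at ωB97M-V/def2-TZVP//B3LYP-D3(BJ)/def2-SVP in the gas phase. The geometry method itself gives a reaction energy that comes to -57.2 kcal/mol in electronic energy between the minima at the two ends of the path at B3LYP-D3(BJ)/def2-SVP in the gas phase. The separate molecules give a reaction energy that comes to -70.3 kcal/mol in electronic energy between the separate, relaxed molecules of the two sides at ωB97M-V/def2-TZVP//B3LYP-D3(BJ)/def2-SVP in the gas phase. The blind forecast of -56.0 kcal/mol for the reaction energy in electronic energy between the separate, relaxed molecules of the two sides at ωB97M-V/def2-TZVP//B3LYP-D3(BJ)/def2-SVP in the gas phase came out 14.3 kcal/mol too high.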